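`C/[N+:4]([O-:6])=[CH:2]/c1ccc(Cl)cc1.C1[CH:1]=[CH:9]1`

A methyl group and the oxygen O6 sit on N4, and a para-chlorophenyl group and one hydrogen sit on C2, in the reaction `C/[N+:4]([O-:6])=[CH:2]/c1ccc(Cl)cc1.C1[CH:1]=[CH:9]1>>C[N:4]1[O:6][C@H:9]2C[C@H:1]2[C@@H:2]1c1ccc(Cl)cc1`. As drawn, from left to right, this step is a 1,3-dipolar cycloaddition of a nitrone to an alkene. In the nitrone `C/[N+:4]([O-:6])=[CH:2]/c1ccc(Cl)cc1`, N4 carries a formal positive charge, O6 carries a formal negative charge, and a double bond joins N4 to C2. The three atoms C2, N4 and O6 stand in a row, with the aryl group at the carbon end and nothing further on the oxygen end. The alkene `C1[CH:1]=[CH:9]1` is cyclopropene, a three-membered ring of C1, C9 and one unlabelled methylene carbon. C1 and C9 are joined by the double bond, each bears one hydrogen, and the methylene carbon is bonded to both; neither carries any other substituent. Two bonds form. C2-C1 forms between the aryl-bearing carbon of the nitrone and one alkene carbon, and O6-C9 forms between the oxygen and the other alkene carbon. In the same step C2-N4 drops to a single bond and C1-C9 drops to a single bond. The product `C[N:4]1[O:6][C@H:9]2C[C@H:1]2[C@@H:2]1c1ccc(Cl)cc1` is neutral, with the formal charges on N4 and O6 gone. New in it is a five-membered ring of N4, O6, C9, C1 and C2, which shares C1 and C9 with the three-membered ring. C2 now bears C1 besides its aryl group, its hydrogen and N4; C9 now bears O6; and the configuration at C1, C2 and C9 is specified as drawn. Electronic energies in the gas phase, barriers from the separated molecules; both levels on geometries from B3LYP-D3(BJ)/def2-SVP. The barrier of this step: 5.3 kcal/mol at B3LYP-D3(BJ)/def2-SVP; 9.5 kcal/mol at ωB97M-V/def2-TZVP; the move, +4.2 kcal/mol. Of its class 299 steps are computed alike: for them that move has a median of +5.3 kcal/mol, and eight of ten lie between +4.1 kcal/mol and +6.8 kcal/mol: this step lies inside that span. Add the class's median to a barrier at B3LYP-D3(BJ)/def2-SVP: in eight of ten or more of these steps the sum lay within 1.5 kcal/mol of the barrier at ωB97M-V/def2-TZVP; on a next step of the class allow for as much. On this step itself 5.3 kcal/mol with the median added gives 10.6 kcal/mol, 1.1 kcal/mol from the 9.5 kcal/mol at ωB97M-V/def2-TZVP: within that allowance.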